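`COc1ccc([C:3]2=[CH:9][CH2:7][C:6](=O)[O:8][CH2:4]2)cc1`

A: Start at C3. It carries the group that varies from member to member, and it is a reacting atom itself. C3 is double-bonded to C9 and singly bonded to C4, and C4 holds the ring oxygen O8.

B: And the far side of the ring?

A: C9 is bonded to the methylene carbon C7, C7 to the carbonyl carbon C6, and C6 to O8. Every reactant is a six-membered ring holding an ester group. C3 is bonded to C4, the carbon that gives up O8, and it stands two bonds from C7, the carbon that gives up C6. Take the 4-methoxyphenyl member as our example: `COc1ccc([C:3]2=[CH:9][CH2:7][C:6](=O)[O:8][CH2:4]2)cc1>>COc1ccc([C:3]([CH:9]=[CH2:7])=[CH2:4])cc1.O=[C:6]=[O:8]`.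

B: What happens there, bond by bond?

A: C7-C6 breaks and C4-O8 breaks. C7-C9 rises to a double bond, C3-C4 rises to a double bond, and C9-C3 drops to a single bond. O8-C6 rises to a double bond as well. The carbons C4, C3, C9 and C7 stay behind as a diene, here `C=CC(=C)c1ccc(OC)cc1`, and C6 leaves with both its oxygens as carbon dioxide, `O=C=O`. All of that is the same in all twelve members.

B: The members then differ in what stands on C3. Which atom is bonded to C3 in each?

A: Six members hold a ring carbon there. Five of them are substituted phenyl groups: 4-methoxyphenyl, 4-fluorophenyl as in `O=C1CC=C(c2ccc(F)cc2)CO1`, 4-chlorophenyl, 4-acetylphenyl and 4-cyanophenyl. The sixth is 4-pyridyl, `O=C1CC=C(c2ccncc2)CO1`, with a ring nitrogen at the position that bears the substituent in the others.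

B: And the remaining six?

A: Two hold a carbon outside any ring: trifluoromethyl, `O=[C:6]1[CH2:7][CH:9]=[C:3](C(F)(F)F)[CH2:4][O:8]1`, and tert-butyl, `CC(C)(C)[C:3]1=[CH:9][CH2:7][C:6](=O)[O:8][CH2:4]1`. Trimethylsilyl, `C[Si](C)(C)[C:3]1=[CH:9][CH2:7][C:6](=O)[O:8][CH2:4]1`, puts silicon on C3, acetyl(methyl)amino, `CC(=O)N(C)C1=CCC(=O)OC1`, puts nitrogen there, methoxy, `COC1=CCC(=O)OC1`, oxygen, and fluoro, `O=C1CC=C(F)CO1`, fluorine.

B: That gives us the open questions. How high is the barrier of this one step, does the kind of atom on C3 make a visible difference, and which other quantity moves along with the barrier?

A: We need the ground rules for the energies. What follows is electronic energy at ωB97M-V/def2-TZVP on geometries from B3LYP-D3(BJ)/def2-SVP in the gas phase wherever nothing else is named, with each barrier counted from the reactant at its lowest located minimum. Now set our example beside the member with nitrogen on C3: the calculation finds that the barrier in electronic energy above the reactant at its lowest located minimum at ωB97M-V/def2-TZVP//B3LYP-D3(BJ)/def2-SVP in the gas phase for the acetyl(methyl)amino member, 48.1 kcal/mol, is higher than that for the 4-methoxyphenyl member, 46.2 kcal/mol.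

B: And two of the ring-bearing members side by side?

A: Here the fluorine-bearing phenyl group meets the pyridyl group: The barrier in electronic energy above the reactant at its lowest located minimum at ωB97M-V/def2-TZVP//B3LYP-D3(BJ)/def2-SVP in the gas phase for the 4-fluorophenyl member, 46.1 kcal/mol, and that for the 4-pyridyl member, 46.1 kcal/mol, are about the same.

B: What about the groups with a carbon outside any ring?

A: Each can be put beside a ring-bearing member. For the trifluoromethyl group, the barrier in electronic energy above the reactant at its lowest located minimum at ωB97M-V/def2-TZVP//B3LYP-D3(BJ)/def2-SVP in the gas phase for the 4-acetylphenyl member, 46.0 kcal/mol, and that for the trifluoromethyl member, 46.9 kcal/mol, are about the same. The tert-butyl group goes with the cyano-bearing ring: the barrier in electronic energy above the reactant at its lowest located minimum at ωB97M-V/def2-TZVP//B3LYP-D3(BJ)/def2-SVP in the gas phase for the tert-butyl member, 46.9 kcal/mol, and that for the 4-cyanophenyl member, 46.3 kcal/mol, are about the same.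

B: Silicon next, against the last ring-bearing member.

A: In the computed values, the barrier in electronic energy above the reactant at its lowest located minimum at ωB97M-V/def2-TZVP//B3LYP-D3(BJ)/def2-SVP in the gas phase for the trimethylsilyl member, 45.8 kcal/mol, and that for the 4-chlorophenyl member, 46.2 kcal/mol, are about the same.

B: That leaves oxygen and fluorine on C3.

A: Those two belong in one comparison: the barrier in electronic energy above the reactant at its lowest located minimum at ωB97M-V/def2-TZVP//B3LYP-D3(BJ)/def2-SVP in the gas phase for the methoxy member, 50.8 kcal/mol, is higher than that for the fluoro member, 48.3 kcal/mol. The whole group spans a range of 5.0 kcal/mol between the lowest and the highest value of the barrier in electronic energy above the reactant at its lowest located minimum at ωB97M-V/def2-TZVP//B3LYP-D3(BJ)/def2-SVP in the gas phase in the series.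

B: Now the reaction energies, group by group. Start with the rings.

A: Fluorine or chlorine on the phenyl ring brings a reaction energy of 1.9 kcal/mol in electronic energy between the separate, relaxed molecules of the two sides at ωB97M-V/def2-TZVP//B3LYP-D3(BJ)/def2-SVP in the gas phase for the 4-fluorophenyl member and a reaction energy of 1.9 kcal/mol in electronic energy between the separate, relaxed molecules of the two sides at ωB97M-V/def2-TZVP//B3LYP-D3(BJ)/def2-SVP in the gas phase for the 4-chlorophenyl member. Our example stands beside the pyridyl ring, with a reaction energy of 2.3 kcal/mol in electronic energy between the separate, relaxed molecules of the two sides at ωB97M-V/def2-TZVP//B3LYP-D3(BJ)/def2-SVP in the gas phase for the 4-methoxyphenyl member and a reaction energy of 1.8 kcal/mol in electronic energy between the separate, relaxed molecules of the two sides at ωB97M-V/def2-TZVP//B3LYP-D3(BJ)/def2-SVP in the gas phase for the 4-pyridyl member. The acetyl and cyano groups on the phenyl ring come with a reaction energy of 1.9 kcal/mol in electronic energy between the separate, relaxed molecules of the two sides at ωB97M-V/def2-TZVP//B3LYP-D3(BJ)/def2-SVP in the gas phase for the 4-acetylphenyl member and a reaction energy of 1.4 kcal/mol in electronic energy between the separate, relaxed molecules of the two sides at ωB97M-V/def2-TZVP//B3LYP-D3(BJ)/def2-SVP in the gas phase for the 4-cyanophenyl member.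

B: The two carbons outside any ring?

A: There the calculation has a reaction energy of 1.9 kcal/mol in electronic energy between the separate, relaxed molecules of the two sides at ωB97M-V/def2-TZVP//B3LYP-D3(BJ)/def2-SVP in the gas phase for the trifluoromethyl member and a reaction energy of 4.9 kcal/mol in electronic energy between the separate, relaxed molecules of the two sides at ωB97M-V/def2-TZVP//B3LYP-D3(BJ)/def2-SVP in the gas phase for the tert-butyl member.

B: And the other four atoms on C3?

A: Silicon and nitrogen carry a reaction energy of 4.1 kcal/mol in electronic energy between the separate, relaxed molecules of the two sides at ωB97M-V/def2-TZVP//B3LYP-D3(BJ)/def2-SVP in the gas phase for the trimethylsilyl member and a reaction energy of 1.5 kcal/mol in electronic energy between the separate, relaxed molecules of the two sides at ωB97M-V/def2-TZVP//B3LYP-D3(BJ)/def2-SVP in the gas phase for the acetyl(methyl)amino member. Oxygen and fluorine carry a reaction energy of 0.4 kcal/mol in electronic energy between the separate, relaxed molecules of the two sides at ωB97M-V/def2-TZVP//B3LYP-D3(BJ)/def2-SVP in the gas phase for the methoxy member and a reaction energy of -1.8 kcal/mol in electronic energy between the separate, relaxed molecules of the two sides at ωB97M-V/def2-TZVP//B3LYP-D3(BJ)/def2-SVP in the gas phase for the fluoro member.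

B: Does the reaction energy go along with the barrier across these members?

A: Among the twelve members, in twenty-one of the twenty-two pairs that differ in both, the lower barrier in electronic energy above the reactant at its lowest located minimum at ωB97M-V/def2-TZVP//B3LYP-D3(BJ)/def2-SVP in the gas phase goes with the higher reaction energy between the separate, relaxed molecules of the two sides, in the other one with the lower; in nine further pairs the barrier differs though the reaction energy does not.

B: Now the saddle point itself. Where on the path does it stand?

A: The transition state is central in all twelve members.

B: Then take the two breaking bonds, C7-C6 and C4-O8. Which one has come further?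

A: We need one convention for that. Bond orders are Wiberg bond orders in the IAO basis, at B3LYP-D3(BJ)/def2-SVP. Take the member with oxygen on C3: C7-C6 stands at 32% of its change in bond order at the transition state of the methoxy member, and C4-O8 stands at 67% of its change in bond order.

B: And the trifluoromethyl group on C3?

A: For that member, C7-C6 stands at 42% of its change in bond order at the transition state of the trifluoromethyl member, and C4-O8 stands at 66% of its change in bond order.

B: What are the distances in C4-O8 for those two?

A: The optimised structures have a C4-O8 distance of 2.16 Å at the transition state of the methoxy member and a C4-O8 distance of 2.10 Å at the transition state of the trifluoromethyl member.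

B: Back to the ring-bearing member we began with.

A: At the transition state of the 4-methoxyphenyl member, C4-O8 is further along than C7-C6, and the two breaking bonds have made 54% of their change in bond order on average at the transition state of the 4-methoxyphenyl member.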